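Start with the two partners as drawn. In `[CH2-:4][N+:1]#[C:9]c1ccc(OC)cc1` a chain of three atoms runs from C9 through N1 to C4. C9 carries the aryl ring with its methoxy group, N1 carries the formal positive charge, and C4 is a methylene end with the formal negative charge. In `[CH:8]#[C:7]C` the reacting atoms are the two ends of the triple bond: C7 carries the methyl group and C8 carries a hydrogen. The chain has one end with an aryl ring and one end with two hydrogens, and the alkyne has one end with a methyl group and one end without.

Ring closure has to join C9 and C4 to the two alkyne carbons, and there are two ways to do that. The path named substituted carbon at unsubstituted carbon forms C9-C8 and C4-C7: `COc1ccc([C:9]#[N+:1][CH2-:4])cc1.C[C:7]#[CH:8]>>COc1ccc([C:9]2=[N:1][CH2:4][C:7](C)=[CH:8]2)cc1`. Its product is `COc1ccc([C:9]2=[N:1][CH2:4][C:7](C)=[CH:8]2)cc1`, with the methyl group on the ring carbon bonded to C4. The path named substituted carbon at substituted carbon forms C9-C7 and C4-C8: `COc1ccc([C:9]#[N+:1][CH2-:4])cc1.C[C:7]#[CH:8]>>COc1ccc([C:9]2=[N:1][CH2:4][CH:8]=[C:7]2C)cc1`. Its product is `COc1ccc([C:9]2=[N:1][CH2:4][CH:8]=[C:7]2C)cc1`, with the methyl group on the ring carbon bonded to the aryl-bearing C9. Each product holds a five-membered ring with one nitrogen in it, and the triple bond of propyne ends up as a double bond, as does the C9-N1 triple bond.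

A forecaster working from the structures alone would start with the chain. The forecaster reasoned that C4 would be the nucleophilic end, which is probably mistaken, as in a nitrile ylide like this one that end is usually the nitrile carbon, C9. On that probably mistaken premise, the forecaster reasoned that C9 would be the electrophilic end. The forecaster thought that the methyl group would polarize propyne slightly. It reasoned that C8 should carry the larger coefficient in the empty orbital, which is probably also mistaken, as a methyl group usually makes that coefficient slightly larger on the carbon that bears it, C7. On those premises, it judged that C7 would be the poorer acceptor site for C4. The forecaster argued that the best match should pair C4 with C8 and C9 with C7. The forecaster expected that the substituted carbon at substituted carbon path would have the lower barrier.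

One convention serves for all that comes: unless something else is named, an energy here is an electronic energy at ωB97M-V/def2-TZVP on geometries from B3LYP-D3(BJ)/def2-SVP in the gas phase, and a barrier is counted from the separated molecules. On the barriers themselves: the blind forecast that the substituted carbon at substituted carbon path would have the lower barrier does not hold: the barrier in electronic energy above the separated molecules at ωB97M-V/def2-TZVP//B3LYP-D3(BJ)/def2-SVP in the gas phase on the substituted carbon at substituted carbon path, 10.0 kcal/mol, and that on the substituted carbon at unsubstituted carbon path, 10.6 kcal/mol, are about the same.

Now walk each path to its transition state and ask how far the new bonds have come. The yardstick needs a definition: bond orders are Wiberg bond orders in the IAO basis, at B3LYP-D3(BJ)/def2-SVP. Take the pairing of C9 with C8 and C4 with C7. C9-C8 has made 19% of its change in bond order at the transition state of the substituted carbon at unsubstituted carbon path, and C4-C7 has made 20% of its change in bond order. C4-C7 and C9-C8 are about equally far along at the transition state of the substituted carbon at unsubstituted carbon path. The same question goes to the other pairing, where C9 meets C7 and C4 meets C8. C9-C7 has made 19% of its change in bond order at the transition state of the substituted carbon at substituted carbon path, and C4-C8 has made 22% of its change in bond order. At the transition state of the substituted carbon at substituted carbon path, C4-C8 and C9-C7 are about equally far along.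

Where on the road does that put the top of each barrier? The transition state is early in both paths. Set side by side, the two paths are about the same in the mean share of their change in bond order that the two forming bonds have made and the synchronicity, all at the transition state.

Now the gap, the number a chemist looks for when two ring isomers are possible. The barrier in electronic energy above the separated molecules at ωB97M-V/def2-TZVP//B3LYP-D3(BJ)/def2-SVP in the gas phase of the substituted carbon at unsubstituted carbon path and that of the substituted carbon at substituted carbon path lie 0.6 kcal/mol apart, which counts as about the same. The substituted carbon at substituted carbon path and the substituted carbon at unsubstituted carbon path lie too close to name a winner.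

Past the transition states lie the two ring products, one with the methyl group beside the aryl-bearing carbon and one with it beside the ring methylene. For these two, the reaction energy in electronic energy between the separate, relaxed molecules of the two sides at ωB97M-V/def2-TZVP//B3LYP-D3(BJ)/def2-SVP in the gas phase on the substituted carbon at substituted carbon path, -92.6 kcal/mol, is higher than that on the substituted carbon at unsubstituted carbon path, -94.9 kcal/mol. A second pair of barriers remains to be read. The barrier in electronic energy above the separated molecules at B3LYP-D3(BJ)/def2-SVP in the gas phase on the substituted carbon at substituted carbon path, 7.3 kcal/mol, and that on the substituted carbon at unsubstituted carbon path, 7.8 kcal/mol, are about the same.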